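Student: How high is the barrier when the ring of `NC1CC(O)C1O` opens to `NC(C=O)CCO`, and how near could somebody come who had only the drawings?

Tutor: Begin with what the forecaster could see, and what not. It had the two structures, the list of bonds that change, and the method and medium. It had no energy, no length and no bond order. The labelled reaction is `NC1C[CH:8](O)[CH:4]1[OH:2]>>NC(C[CH2:8]O)[CH:4]=[O:2]`. The reactant is a ring of four carbon atoms with hydroxyl groups on the neighbours C4 and C8 and an amino group on a further ring carbon. The bond C8-C4 breaks and opens the ring. The bond O2-H2 breaks, and C8-H2 forms. C4-O2 rises to a double bond, so C4 ends as an aldehyde carbon, while C8 keeps its own hydroxyl group.

The forecaster reasoned that H2 would have to bridge O2 and C8 within a small closed loop of reacting atoms. It thought that the overlap in such an arrangement should be poor, so that the barrier should be high by nature. The forecaster argued that opening the small ring should give some of that height back, and that the hydroxyl group on C8 could steady whatever character builds up on that carbon. The forecaster judged the amino group too remote to count. For the geometry, it expected C8-C4 to be stretched a good way, since the driving force was thought to arrive only with the ring largely open. H2 was expected roughly midway between O2 and C8. Breaking and forming were both pictured as about equally advanced, so the forecaster guessed a central transition state.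

Now to the calculation, geometry to begin with. At the saddle point the reacting atoms form a ring of four atoms. The ring bond starts with C8-C4 measuring 1.55 Å at the reactant end of the path, and the optimised saddle point has C8-C4 measuring 1.94 Å at the transition state. The forecast of 2.15 Å for C8-C4 was 0.21 Å too long. The new bond to hydrogen shows C8-H2 measuring 1.56 Å, on its way to C8-H2 measuring 1.11 Å at the product end of the path. On that distance, the blind forecast of 1.45 Å for C8-H2 at the transition state was 0.11 Å too short, which counts as a hit.

How far have the bonds come? A word on terms: by bond order is meant the Wiberg bond order in the IAO basis, by charge the IAO charge, at B3LYP-D3(BJ)/def2-SVP. By that count, O2-H2 stands at 70% of its change in bond order at the transition state, C8-C4 stands at 54% of its change in bond order and C8-H2 stands at 20% of its change in bond order. On this measure breaking runs ahead of forming, against the forecaster's guess that they would be about equally advanced. Over all of them, the three forming and breaking bonds have made 48% of their change in bond order on average. As to where the saddle point lies, the blind forecast that the transition state would be central holds: the transition state is central.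

That leaves the energy. For what comes next, energies are given in electronic energy at ωB97M-V/def2-TZVP//B3LYP-D3(BJ)/def2-SVP in the gas phase, unless something else is named, and a barrier is counted from the minimum at the reactant end of the path. The climb to the saddle point is a barrier in electronic energy above the minimum at the reactant end of the path at ωB97M-V/def2-TZVP//B3LYP-D3(BJ)/def2-SVP in the gas phase that comes to 78.5 kcal/mol. The blind forecast of 60.0 kcal/mol for the barrier in electronic energy above the minimum at the reactant end of the path at ωB97M-V/def2-TZVP//B3LYP-D3(BJ)/def2-SVP in the gas phase was 18.5 kcal/mol too low.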